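Take the drawing, and only the drawing: `Brc1ccc([C@@H:2]([CH:4]=[CH2:7])[S:8][C:5]#[N:3])cc1>>Brc1ccc(/[CH:2]=[CH:4]\[CH2:7][N:3]=[C:5]=[S:8])cc1`. On the left, C2 carries the bromophenyl ring, S8 and C4. C4 is double-bonded to the methylene end C7. S8 is joined to C5, and C5 is triple-bonded to N3. On the right, N3 stands on C7, C5 links N3 to S8, and C2 is double-bonded to C4 with the bromophenyl ring still on it. Which bonds must change? S8-C2 breaks and N3-C7 forms; C2-C4 and C5-S8 rise to double bonds, C4-C7 drops to a single bond and N3-C5 drops to a double bond. As drawn, from left to right, this step is a [3,3]-sigmatropic rearrangement of an allylic cyanate or thiocyanate to an isocyanate or isothiocyanate.

What would the structures alone lead one to suppose? The forecaster reasoned that one cyclic transition state with no intermediate would give a path in a single stage. It argued that stretching S8-C2 would put partial positive character on C2, a charge the bromophenyl ring could delocalize. The forecaster expected the incipient double bond at C2-C4 to gain conjugation with the ring. The forecaster concluded that S8-C2 should run ahead of N3-C7. The forecaster assumed that the product would be favoured, since an isothiocyanate should be more stable than a thiocyanate and the new double bond would be conjugated with the ring. The forecaster judged that such a step should reach its transition state neither very early nor very late. The forecaster reasoned that benzylic stabilization should trim the barrier of the unsubstituted parent.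

So much for supposition; now the calculation. The setting, unless another is named: electronic energy, B3LYP-D3(BJ)/def2-SVP, the gas phase, with a barrier measured from the minimum at the reactant end of the path. The charges are IAO charges and the bond orders are of Wiberg's kind, in the IAO basis.

How far does N3 stand from C7 near the start of the stretch, and how firm is S8-C2? Once 1% of the stretch of the path in which the bonds change lies behind, the electronic energy at B3LYP-D3(BJ)/def2-SVP in the gas phase has come to 4.8 kcal/mol above the minimum at the reactant end of the path; N3-C7 measures 2.96 Å (bond order 0.02), S8-C2 measures 2.01 Å (0.80).

Where does the transition state lie? The transition state is reached at 54% of the stretch of the path in which the bonds change. How high is the climb over it? The calculation gives a barrier that comes to 25.5 kcal/mol in electronic energy above the minimum at the reactant end of the path at ωB97M-V/def2-TZVP//B3LYP-D3(BJ)/def2-SVP in the gas phase. Beside it stands a barrier that comes to 14.9 kcal/mol in electronic energy above the minimum at the reactant end of the path at B3LYP-D3(BJ)/def2-SVP in the gas phase. The blind forecast of 24.0 kcal/mol for the barrier in electronic energy above the minimum at the reactant end of the path at B3LYP-D3(BJ)/def2-SVP in the gas phase was 9.1 kcal/mol too high.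

How far have the bond changes come at that point? The blind forecast that the transition state would be central holds: judged by how far the bond changes have come at the transition state, 47% on average (under 40% early, over 60% late), the transition state is central; the per cent of the stretch says where it lies on the way, which is another measure.

Do S8-C2 and N3-C7 change in one motion, or one after the other? The blind forecast that S8-C2 would change before N3-C7 along the path holds: along the path S8-C2 changes before N3-C7. Can that be pinned to marks on the stretch? S8-C2 is half changed at 36% of the stretch of the path in which the bonds change, and N3-C7 is half changed at 71% of that stretch. Which bond leads at the transition state itself? S8-C2 is further along than N3-C7 at the transition state. Any stop on the way from S8 to N3? The blind forecast that the path would run in one stage holds: the path has a single stage.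

What remains of S8-C2, and how firm is N3-C7 by now? Once 97% of the stretch of the path in which the bonds change lies behind, the electronic energy at B3LYP-D3(BJ)/def2-SVP in the gas phase has come to 2.0 kcal/mol below the minimum at the reactant end of the path; N3-C7 measures 1.51 Å (bond order 0.89), S8-C2 measures 3.06 Å (0.02). From the point at 97% of that stretch the energy has 13.0 kcal/mol yet to fall to the minimum at the product end of the path. Next comes a reaction energy that comes to -15.0 kcal/mol in electronic energy between the minima at the two ends of the path at B3LYP-D3(BJ)/def2-SVP in the gas phase. B3LYP-D3(BJ)/def2-SVP puts this step's reaction energy too low: on the same geometries ωB97M-V/def2-TZVP gives -6.4 kcal/mol.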